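The reaction `FC(F)[C:2]#[N+:7][CH2-:8].FC(F)(F)[C:1]#[N:4]>>FC(F)[C:2]1=[N:7][CH2:8][N:4]=[C:1]1C(F)(F)F` places a difluoromethyl group on C2 and a trifluoromethyl group on C1, the two carbons that become bonded to each other. N7 carries the formal positive charge and stands between C2 and C8, while C8 is a methylene end with the formal negative charge. N4 is a terminal nitrogen with no group on it. As drawn, from left to right, this step is a 1,3-dipolar cycloaddition of a nitrile ylide to a cyano group. Partner A is `[CH2-:8][N+:7]#[C:2]C(F)F`, which bears C2, N7 and C8, and partner B is `[N:4]#[C:1]C(F)(F)F`, which bears C1 and N4.

Two bonds form, C2-C1 and C8-N4, and the drawing shows none breaking. The product holds a five-membered ring built from C2, N7, C8, N4 and C1, with the methylene carbon C8 between the two nitrogens. C1-N4 is drawn triple in partner B and double in the product, and C2-N7 is drawn triple in partner A and double in the product. The fluorinated groups stay on their carbons throughout. The drawing leaves several questions open. How long are the two new bonds at the saddle point, and how far has each come there? Which partner passes charge to the other? How high is the barrier, and where does the step end?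

The optimised saddle point, with a single imaginary frequency of 217i cm-1, has 2.19 Å for C2-C1 and 2.55 Å for C8-N4 at the transition state. In the ring, the same two bonds reach a C2-C1 distance of 1.49 Å at the product end of the path and a C8-N4 distance of 1.45 Å. Bond orders put a figure on how far each has come, and the bond orders are of Wiberg's kind, in the IAO basis and the charges are IAO charges, at B3LYP-D3(BJ)/def2-SVP. The bond order of C2-C1 at the transition state, 0.28, is larger than that of C8-N4, 0.17. C2-C1 has covered 24% of the way to its product bond order at the transition state, and C8-N4 has covered 15% of the way to its product bond order. What of the bonds that the partners bring with them? C8-N7 is drawn single on each side of the step. The two bonds in question stand at a C1-N4 bond order of 2.63 and a C8-N7 bond order of 1.59. Where does this geometry lie between the two ends? On average the two forming bonds stand at 20% of their change in bond order, and the saddle point is early.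

Which way does charge run between the partners at this point? Partner A has given up 0.22 e of charge at the transition state, and partner B has taken up 0.22 e of charge at the transition state. At the methylene end, the calculation places -0.23 e on C8 at the reactant end of the path and -0.14 e on C8 at the transition state. At the terminal nitrogen, its new bonding partner, the values are -0.18 e on N4 at the reactant end of the path and -0.26 e on N4 at the transition state.

That leaves the energies. Unless something else is named, barriers are counted from the complex of the two partners and given in electronic energy, in the gas phase, at ωB97X-D/def2-TZVP//B3LYP-D3(BJ)/def2-SVP. The climb to the saddle point comes out in the calculation as a 6.5 kcal/mol barrier at ωB97X-D/def2-TZVP//B3LYP-D3(BJ)/def2-SVP in the gas phase, in electronic energy, above the complex of the two partners. Beyond the saddle point, the path has a single stage, and the computed step closes with a -66.1 kcal/mol reaction energy at ωB97X-D/def2-TZVP//B3LYP-D3(BJ)/def2-SVP in the gas phase, in electronic energy, between the minima at the two ends of the path.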